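`Cl[C:2]([CH:6]=[CH2:1])=[CH2:8].O=C[C:5](F)=[CH2:4]`

How high is the barrier of this step, and what does that number become in each kind of energy? Chlorine sits on C2, which is bonded to the methylene end C8 and to C6, and C6 carries the methylene end C1. Fluorine and a formyl group sit on C5, which carries the methylene end C4 through a double bond. The step as drawn is `Cl[C:2]([CH:6]=[CH2:1])=[CH2:8].O=C[C:5](F)=[CH2:4]>>O=C[C@@:5]1(F)[CH2:8][C:2](Cl)=[CH:6][CH2:1][CH2:4]1`. The step drawn here, read from left to right, is a Diels-Alder reaction. C1-C4 and C8-C5 form as new bonds and close a ring. C6-C2 rises to a double bond, while C1-C6, C2-C8 and C4-C5 each drop to a single bond. The reacting atoms form a ring of six atoms at the transition state, which is endo and has the formyl group s-cis to the C4-C5 double bond.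

From the structures the forecaster reasoned that the formyl group would make the two-carbon partner poor in electrons. It expected the chlorine lone pair to push density toward C8. The forecaster thought that fluorine beside the formyl group would hinder the approach at C5. The bond to C5 should lag behind the bond to C4, and the barrier should sit above that of a simple unsubstituted case. The forecaster reasoned that two pi bonds becoming two sigma bonds would make the step strongly downhill. It expected that fluorine on a saturated carbon would add some stabilization, and that the quaternary center and the lost conjugation of the aldehyde would take some back.

Unless something else is named, an energy here is an electronic energy at ωB97M-V/def2-TZVP on geometries from B3LYP-D3(BJ)/def2-SVP in the gas phase and a barrier is counted from the separated molecules. The calculation finds a barrier that comes to 18.0 kcal/mol above the separated molecules, in electronic energy at ωB97M-V/def2-TZVP//B3LYP-D3(BJ)/def2-SVP in the gas phase. The blind forecast of 20.0 kcal/mol for the barrier in electronic energy above the separated molecules at ωB97M-V/def2-TZVP//B3LYP-D3(BJ)/def2-SVP in the gas phase turned out 2.0 kcal/mol too high, which counts as a hit.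

With zero-point energy included, the same saddle point has a barrier that comes to 19.6 kcal/mol above the separated molecules, in electronic energy with zero-point energy at ωB97M-V/def2-TZVP//B3LYP-D3(BJ)/def2-SVP in the gas phase. Enthalpy gives a barrier that comes to 18.9 kcal/mol above the separated molecules, in enthalpy at ωB97M-V/def2-TZVP//B3LYP-D3(BJ)/def2-SVP in the gas phase. Free energy brings a barrier that comes to 32.6 kcal/mol above the separated molecules, in free energy (harmonic, 1 atm) at ωB97M-V/def2-TZVP//B3LYP-D3(BJ)/def2-SVP in the gas phase. Going from electronic energy to free energy (harmonic, 1 atm) at B3LYP-D3(BJ)/def2-SVP in the gas phase raises the barrier, counted from the separated molecules, by 14.6 kcal/mol.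

The treatment of low modes after Grimme gives each vibration an entropy between that of a harmonic oscillator and that of a free rotor, closer to the rotor the softer the vibration, while zero-point energy and enthalpy stay harmonic. This treatment gives a barrier that comes to 33.1 kcal/mol above the separated molecules, in free energy (low modes after Grimme, 1 atm) at ωB97M-V/def2-TZVP//B3LYP-D3(BJ)/def2-SVP in the gas phase. The other standard state gives a barrier that comes to 30.7 kcal/mol above the separated molecules, in free energy (harmonic, 1 M) at ωB97M-V/def2-TZVP//B3LYP-D3(BJ)/def2-SVP in the gas phase. Low modes on that same standard state give a barrier that comes to 31.2 kcal/mol above the separated molecules, in free energy (low modes after Grimme, 1 M) at ωB97M-V/def2-TZVP//B3LYP-D3(BJ)/def2-SVP in the gas phase.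

The step leads to the product `O=C[C@]1(F)CCC=C(Cl)C1`. The path closes with a -42.8 kcal/mol reaction energy between the minima at the two ends of the path, in electronic energy at ωB97M-V/def2-TZVP//B3LYP-D3(BJ)/def2-SVP in the gas phase. It also carries a -39.8 kcal/mol reaction energy between the minima at the two ends of the path, in electronic energy at B3LYP-D3(BJ)/def2-SVP in the gas phase. The step further has a -50.3 kcal/mol reaction energy between the separate, relaxed molecules of the two sides, in electronic energy at ωB97M-V/def2-TZVP//B3LYP-D3(BJ)/def2-SVP in the gas phase. The blind forecast of -37.0 kcal/mol for the reaction energy in electronic energy between the separate, relaxed molecules of the two sides at ωB97M-V/def2-TZVP//B3LYP-D3(BJ)/def2-SVP in the gas phase turned out 13.3 kcal/mol too high.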